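The bonds to be made and broken are named by the atom labels of the reaction as drawn: `CO[C:10]1=[CH:7][CH2:1][CH2:5][CH:9]=[C:4]1C.N#C/[CH:13]=[CH:8]/C#N>>CO[c:10]1[cH:7][cH:1][cH:5][cH:9][c:4]1C.N#C[CH2:13][CH2:8]C#N`. The step drawn here, read from left to right, is a transfer of two hydrogens from a dihydroarene to an alkene, drawn as one step. Two bonds form, H1-C13 and H5-C8, and two break, H1-C1 and C5-H5. The molecule that gives up the hydrogens is a six-membered carbon ring with two double bonds, one between C10 and C7 and one between C9 and C4. C4 and C10 are directly bonded to each other, which makes the two double bonds conjugated. C10 bears a methoxy group and C4 a methyl group, while C7 and C9 bear one hydrogen each. The two saturated ring carbons, C1 and C5, are neighbours: C1 is bonded to C7, and C5 is bonded to C9. Each of the two carries two hydrogens, and one of these is the named hydrogen that leaves, H1 on C1 and H5 on C5. The molecule that takes up the hydrogens is an alkene with a double bond between C13 and C8, each of these carbons bearing one hydrogen and one cyano group, the two cyano groups trans as drawn. In the products, the six ring atoms form a benzene ring in which C1 and C5 bear one hydrogen each. C13-C8 drops to a single bond, and C13 and C8 each bear two hydrogens and a cyano group. Counted from the separated molecules: electronic energies, gas phase, geometries from B3LYP-D3(BJ)/def2-SVP throughout. +3.8 kcal/mol: by so much this step's barrier moves from B3LYP-D3(BJ)/def2-SVP, 16.1 kcal/mol, to B3LYP-D3(BJ)/def2-TZVP, 19.9 kcal/mol. The 50 steps of its class computed alike show +4.1 kcal/mol in the median for that change, eight of ten between +3.5 kcal/mol and +4.9 kcal/mol: this step lies inside that span. Take the barrier at B3LYP-D3(BJ)/def2-SVP of a next step computed alike and add the median of its class; the barrier at B3LYP-D3(BJ)/def2-TZVP should lie within 0.8 kcal/mol of that: no fewer than eight of ten counted steps lay within the allowance. By themselves this step's two barriers differ by 3.8 kcal/mol; the sum with the median, 20.2 kcal/mol, is 0.3 kcal/mol off, within the allowance. The 50 steps counted include this step. B3LYP-D3(BJ)/def2-TZVP puts this step's barrier too low: on the same geometries ωB97M-V/def2-TZVP gives 27.7 kcal/mol.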